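`Br[c:4]1[cH:2][cH:3]o[cH:7]1.O=C/[CH:6]=[CH:5]/c1ccco1`

Start with the drawing, and look at what sits on the reacting atoms. In the five-membered ring, C3 and C7 each stand next to the ring oxygen, and C7 also stands next to C4, which carries the bromine. On the alkene, C6 carries the formyl group and C5 carries a furyl group. Here is the step: `Br[c:4]1[cH:2][cH:3]o[cH:7]1.O=C/[CH:6]=[CH:5]/c1ccco1>>O=C[C@H:6]1[C@@H:7]2O[C@@H:3]([CH:2]=[C:4]2Br)[C@@H:5]1c1ccco1`. The step drawn here, read from left to right, is a Diels-Alder reaction. What must change? C3-C5 and C7-C6 form, and the ring oxygen ends up as a bridge between C3 and C7. C5-C6 drops to a single bond, C2-C4 rises to a double bond, and C3-C2 and C4-C7 each drop to a single bond.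

How high should the barrier be? The forecaster reasoned that the furan ring would give up its aromatic stabilisation. It thought that two partly formed bonds at the saddle point would set the height as well. The forecaster expected the formyl group to lower the acceptor orbital of the alkene. It expected the bromine on C4 to raise the barrier marginally. And the end of the step? The forecaster reasoned that two pi bonds would become two sigma bonds, but it judged that the lost ring stabilisation and the oxygen bridge would take back part of that gain. It expected the adduct to lie below the separated reactants.

Before any energy, fix the terms: the level is ωB97M-V/def2-TZVP//B3LYP-D3(BJ)/def2-SVP in the gas phase, the energies are given in electronic energy and a barrier is counted from the separated molecules, unless something else is named. The endo transition state, with its ring of six reacting atoms, stands at a barrier of 20.7 kcal/mol above the separated molecules, in electronic energy at ωB97M-V/def2-TZVP//B3LYP-D3(BJ)/def2-SVP in the gas phase. The blind forecast of 23.0 kcal/mol for the barrier in electronic energy above the separated molecules at ωB97M-V/def2-TZVP//B3LYP-D3(BJ)/def2-SVP in the gas phase turned out 2.3 kcal/mol too high.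

Is that the only barrier you can quote? Zero-point energy is the vibrational energy that a molecule keeps even at absolute zero. With it in the count, the saddle point stands at a barrier of 21.6 kcal/mol above the separated molecules, in electronic energy with zero-point energy at ωB97M-V/def2-TZVP//B3LYP-D3(BJ)/def2-SVP in the gas phase. Enthalpy gives a barrier of 21.2 kcal/mol above the separated molecules, in enthalpy at ωB97M-V/def2-TZVP//B3LYP-D3(BJ)/def2-SVP in the gas phase. Harmonic free energy comes to a barrier of 34.7 kcal/mol above the separated molecules, in free energy (harmonic, 1 atm) at ωB97M-V/def2-TZVP//B3LYP-D3(BJ)/def2-SVP in the gas phase. Treat the low modes after Grimme and you reach a barrier of 35.8 kcal/mol above the separated molecules, in free energy (low modes after Grimme, 1 atm) at ωB97M-V/def2-TZVP//B3LYP-D3(BJ)/def2-SVP in the gas phase. The change of standard state brings a barrier of 32.8 kcal/mol above the separated molecules, in free energy (harmonic, 1 M) at ωB97M-V/def2-TZVP//B3LYP-D3(BJ)/def2-SVP in the gas phase. Its counterpart is a barrier of 33.9 kcal/mol above the separated molecules, in free energy (low modes after Grimme, 1 M) at ωB97M-V/def2-TZVP//B3LYP-D3(BJ)/def2-SVP in the gas phase.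

What if you keep the geometries and change the method? With the saddle point and the minima on both sides kept as optimised at B3LYP-D3(BJ)/def2-SVP, the barrier in electronic energy above the separated molecules in the gas phase comes to 19.1 kcal/mol at B3LYP-D3(BJ)/def2-SVP, 23.6 kcal/mol at B3LYP-D3(BJ)/def2-TZVP, 18.1 kcal/mol at M06-2X/6-31G(d), 18.7 kcal/mol at PBE0-D3(BJ)/def2-TZVP and 20.7 kcal/mol at ωB97M-V/def2-TZVP. Now set each beside the geometry's own level. Set against B3LYP-D3(BJ)/def2-SVP, B3LYP-D3(BJ)/def2-TZVP//B3LYP-D3(BJ)/def2-SVP raises the barrier, counted from the separated molecules, by 4.5 kcal/mol; both barriers are in electronic energy in the gas phase. Set against B3LYP-D3(BJ)/def2-SVP, PBE0-D3(BJ)/def2-TZVP//B3LYP-D3(BJ)/def2-SVP moves the barrier, counted from the separated molecules, by 0.4 kcal/mol: the two values count as about the same; both barriers are in electronic energy in the gas phase. Set against B3LYP-D3(BJ)/def2-SVP, M06-2X/6-31G(d)//B3LYP-D3(BJ)/def2-SVP moves the barrier, counted from the separated molecules, by 1.0 kcal/mol: the two values count as about the same; both barriers are in electronic energy in the gas phase.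

Where does the step lead? The path ends with a reaction energy of -4.9 kcal/mol between the minima at the two ends of the path, in electronic energy at ωB97M-V/def2-TZVP//B3LYP-D3(BJ)/def2-SVP in the gas phase. The geometry's own level has a reaction energy of 4.2 kcal/mol between the minima at the two ends of the path, in electronic energy at B3LYP-D3(BJ)/def2-SVP in the gas phase. The separated molecules show a reaction energy of -9.0 kcal/mol between the separate, relaxed molecules of the two sides, in electronic energy at ωB97M-V/def2-TZVP//B3LYP-D3(BJ)/def2-SVP in the gas phase. The blind forecast of -13.0 kcal/mol for the reaction energy in electronic energy between the separate, relaxed molecules of the two sides at ωB97M-V/def2-TZVP//B3LYP-D3(BJ)/def2-SVP in the gas phase turned out 4.0 kcal/mol too low.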